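Look at what sits on the reacting atoms in `[N-:1]=[N+:8]=[O:2].O=C1N(C2CC2)C(=O)[CH:4]=[CH:3]1>>O=C1N(C2CC2)C(=O)[C@H:4]2[N:1]=[N:8][O:2][C@@H:3]12`: C3 and C4 each carry one hydrogen and one carbonyl carbon. The step drawn here, read from left to right, is a 1,3-dipolar cycloaddition of nitrous oxide to an alkene. What are the two molecules on the left? One is nitrous oxide, a chain of three atoms, N1, N8 and O2, with a formal negative charge on N1 and a formal positive charge on N8. The other is a five-membered imide ring: its nitrogen bears a cyclopropyl group and stands between two carbonyl groups, and C3 and C4, joined by a double bond, complete the ring. What stands on the right? You find one neutral bicyclic molecule with no formal charges. Which bonds are new? O2-C3 forms, and N1-C4 forms. Which bonds are gone? You will find no link cut: C3-C4 drops to a single bond, and O2-N8 drops to a single bond. The new five-membered ring runs through C3, C4, N1, N8 and O2, with N1 and N8 joined by a double bond, and it shares C3-C4 with the imide ring. C3 and C4 are now drawn as stereocentres. Only the level of the energy changes: the geometries are those of B3LYP-D3(BJ)/def2-SVP; a reaction energy is the difference between the separate, relaxed molecules of the two sides; all energies are electronic energies in the gas phase. From B3LYP-D3(BJ)/def2-SVP to B3LYP-D3(BJ)/def2-TZVP this step's reaction energy goes from -3.2 kcal/mol to 0.1 kcal/mol, a shift of +3.3 kcal/mol; so the reaction energy changes sign with the level. Within the class, over 152 counted steps, the same change of level shifts the reaction energy by +4.0 kcal/mol in the median, by +3.4 kcal/mol to +4.7 kcal/mol in eight of ten; this step, one of those counted, lies under that span. With a further step of this class in hand, the class's rule gives its reaction energy at B3LYP-D3(BJ)/def2-TZVP as the one at B3LYP-D3(BJ)/def2-SVP plus 4.0 kcal/mol, with a margin of 0.7 kcal/mol, that span's farthest reach from its median; such a margin covers the move from one level to the other and says nothing of the error left at the second. On this step: -3.2 kcal/mol plus 4.0 kcal/mol gives 0.8 kcal/mol, against 0.1 kcal/mol at B3LYP-D3(BJ)/def2-TZVP; 0.7 kcal/mol apart, inside the margin; a step beyond the span's end nearer the median can still lie inside the margin, which is the span's longer side. B3LYP-D3(BJ)/def2-TZVP puts this step's reaction energy too high: on the same geometries ωB97M-V/def2-TZVP gives -7.9 kcal/mol. In electronic energy the step is therefore downhill, not uphill.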